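`C[SiH:3](C)[CH2:9]/[CH:6]=[CH:1]/c1ccc(Cl)cc1>>C[SiH:3](C)[C@@H:1](c1ccc(Cl)cc1)[CH:6]=[CH2:9]`

`CC(C)C/[CH:1]=[CH:6]/[CH2:9][SiH:3](C)C>>CC(C)C[C@H:1]([CH:6]=[CH2:9])[SiH:3](C)C`

As drawn, from left to right, either reaction is a 1,3-silyl shift of an allylsilane.

The single change between the two structures is the group on C1: the 4-chlorophenyl member carries a 4-chlorophenyl group there, and the isobutyl member carries an isobutyl group. The remainder of each reactant is identical. Si3 bears two methyl groups and one hydrogen, and its fourth bond goes to the methylene carbon C9. C9 is singly bonded to C6, and C6 is doubly bonded to C1, which also bears one hydrogen. In the 4-chlorophenyl member, a ring carbon is bonded directly to C1, and the chlorine sits on the ring carbon opposite that point of attachment. In the isobutyl member, the group is attached to C1 through its methylene carbon. In both reactions, Si3-C1 forms and Si3-C9 breaks. C6-C1 drops to a single bond, and C9-C6 rises to a double bond. The varied group therefore sits on an atom that gains a bond to silicon. Each product has Si3 on C1, and C6 and C9 now make up a terminal vinyl group. C1 in each product bears four different groups: hydrogen, the silyl group, the vinyl group and the varied group.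

One set of geometries, from the gas phase, serves both media; a gap is called only where it is larger than 1.0 kcal/mol; the barriers are given in electronic energy, all of them at B3LYP-D3(BJ)/def2-SVP; both members' barriers are counted from the reactant at its lowest located minimum.

The 4-chlorophenyl member's barrier stands at 48.2 kcal/mol and the isobutyl member's at 51.3 kcal/mol in the gas phase, a gap of 3.1 kcal/mol with the 4-chlorophenyl member as the lower.

The barriers in a conductor-like polarizable continuum model of toluene are 47.4 kcal/mol for the 4-chlorophenyl member and 51.0 kcal/mol for the isobutyl member; the 4-chlorophenyl member's is the lower by 3.6 kcal/mol.

The barriers move by -0.8 kcal/mol for the 4-chlorophenyl member and by -0.3 kcal/mol for the isobutyl member between the gas phase and the conductor-like model of toluene; the gap, the isobutyl member's barrier less the 4-chlorophenyl member's, goes from +3.1 kcal/mol to +3.6 kcal/mol: a move of 0.5 kcal/mol.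

Across 245 counted pairs of 186 reactions in this class, the sizes of the moves have these medians: 0.6 kcal/mol for a barrier, 0.2 kcal/mol for a gap; for eight of ten gaps the move is 0.5 kcal/mol or less; the order that is called in the gas phase, in 158 pairs, stands in the conductor-like model of toluene in 154, is turned round in none and is too close to call in 4; this pair is among those counted.

When a further pair of the class is taken up, the gap in the conductor-like model of toluene is estimated as the gap in the gas phase, plus or minus 0.5 kcal/mol in eight cases of ten; a barrier by itself moves by 0.6 kcal/mol in the median, at least twice as far as a gap (0.2 kcal/mol); these numbers are on the change of medium alone, not on how true the continuum model is.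

The gap of this pair moves by 0.5 kcal/mol, which lies within the 0.5 kcal/mol that covers eight cases of ten; the order of the two holds, with the 4-chlorophenyl member the lower in the gas phase as in the conductor-like model of toluene.

How often such an estimate holds was counted on some computed cases of the class; for further cases it may hold less often.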